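`COc1cccc(/[C:7](=[CH:8]/[CH:4]=[N:5]/C)[CH3:3])c1>>COc1cccc([C:7](/[CH:8]=[CH:4]\[NH:5]C)=[CH2:3])c1`

`C/[N:5]=[CH:4]/[CH:8]=[C:7](/c1cccc([N+](=O)[O-])c1)[CH3:3]>>C[NH:5]/[CH:4]=[CH:8]\[C:7](c1cccc([N+](=O)[O-])c1)=[CH2:3]`

As drawn, from left to right, either reaction is a [1,5] sigmatropic shift of hydrogen from a methyl group, cis to the imine carbon and facing the lone pair of nitrogen, to the nitrogen of a 1-azadiene, giving a dienamine.

The single change between the two structures is one group on the aromatic ring: the 3-methoxyphenyl member carries a methoxy group where the 3-nitrophenyl member carries a nitro group. Each reactant is an open-chain unsaturated imine. N5 bears a methyl group and is double-bonded to C4, C4 is joined to C8, and C8 is double-bonded to C7. C7 bears the methyl carbon C3 and the aromatic ring.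

The bond changes are the same in both reactions. H3-C3 breaks and H3-N5 forms. In the same step, C3-C7 rises to a double bond, C7-C8 drops to a single bond, C8-C4 rises to a double bond, and C4-N5 drops to a single bond.

The aromatic ring is bonded directly to C7, an atom that stands in two of these changing bonds and lies next to C3, the carbon that gives up H3. The methoxy or nitro group stands further off, on the ring, in the meta position: one ring carbon separates its own ring carbon from the ring carbon bonded to C7. No bond of the ring changes as drawn.

Each product is a dienamine. N5 now bears the former H3 and its methyl group, C8 is double-bonded to C4, and C3 is a terminal methylene carbon double-bonded to C7, which keeps the aromatic ring.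

Either member's barrier starts from the reactant at its lowest located minimum; both kinds of energy rest on the geometries computed at B3LYP-D3(BJ)/def2-SVP, and the harmonic frequencies are computed there too; the numbers compared are barriers at B3LYP-D3(BJ)/def2-SVP in the gas phase; at 1.0 kcal/mol or less a gap counts as too close to call; 298.15 K and 1 atm, ideal gas, are the conditions of the free energies.

In electronic energy, the 3-methoxyphenyl member has a barrier of 25.8 kcal/mol and the 3-nitrophenyl member one of 24.2 kcal/mol; between the two lies a gap of 1.6 kcal/mol, the 3-nitrophenyl member being the lower.

In free energy the calculation gives 23.8 kcal/mol for the 3-methoxyphenyl member and 22.2 kcal/mol for the 3-nitrophenyl member; the 3-nitrophenyl member's is the lower by 1.6 kcal/mol.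

Going from electronic energy to free energy, the barrier of the 3-methoxyphenyl member moves by -2.0 kcal/mol, that of the 3-nitrophenyl member by -2.0 kcal/mol; the gap, the 3-nitrophenyl member's barrier less the 3-methoxyphenyl member's, stays at -1.6 kcal/mol: unchanged to the tenth.

Across 163 counted pairs of 135 reactions in this class, a gap moves by 0.3 kcal/mol in the median where a barrier moves by 1.9 kcal/mol (sizes alone), and by 0.7 kcal/mol or less in eight pairs of ten; taken over the 91 pairs whose gap is called in electronic energy: the same order in free energy in 83, the other order in none, too close to call in 8; the class's count takes in this pair too.

For a further pair of this class, the gap in electronic energy stands for the gap in free energy, give or take 0.7 kcal/mol in eight cases of ten; a single barrier is another matter: its median move, 1.9 kcal/mol, is at least twice the gap's, 0.3 kcal/mol; how true the harmonic treatment is lies outside these numbers.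

This pair's gap moves by 0.0 kcal/mol, within the allowance of 0.7 kcal/mol; the order of the two holds, with the 3-nitrophenyl member the lower in electronic energy as in free energy.

How often such an estimate holds was counted on some computed cases of the class; for further cases it may hold less often.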